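`C[C@H:7]1[C:8](=O)[CH:2]=[C:3]1c1ccc(Cl)cc1`

I swap one group and nothing else. The aryl group on C3 is 4-chlorophenyl in `C[C@H]1C(=O)C=C1c1ccc(Cl)cc1` and pentafluorophenyl in `C[C@@H]1C(=O)C=C1c1c(F)c(F)c(F)c(F)c1F`. Each molecule is drawn with a four-membered ring that carries a ketone, a methyl group and the aryl group. The step in question is the ring opening, written out for the 4-chlorophenyl member as `C[C@H:7]1[C:8](=O)[CH:2]=[C:3]1c1ccc(Cl)cc1>>C/[CH:7]=[C:3](/c1ccc(Cl)cc1)[CH:2]=[C:8]=O`. The pentafluorophenyl member goes through the same change, atom for atom.

Reading the drawing, C8-C7 breaks and the ring opens to a ketene, with C8 as its carbonyl carbon. C8-C2 rises to a double bond, C3-C7 rises to a double bond, and C2-C3 drops to a single bond. The aryl group sits on neither end of the bond that breaks. C3 is the neighbour of C7, and it trades its double bond to C2 for one to C7.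

That leaves four plain questions for the bench chemist reading the result. How high is the barrier with each group? Where along the path does each transition state stand? What charge sits on C8 and C7 at that point? Where does each step end?

Start with the barrier. What follows is electronic energy at ωB97M-V/def2-TZVP on geometries from B3LYP-D3(BJ)/def2-SVP in the gas phase wherever nothing else is named, with each barrier counted from the reactant at its lowest located minimum. In the calculation, from the pentafluorophenyl member to the 4-chlorophenyl member the barrier in electronic energy above the reactant at its lowest located minimum at ωB97M-V/def2-TZVP//B3LYP-D3(BJ)/def2-SVP in the gas phase goes down by 2.4 kcal/mol, from 33.7 kcal/mol to 31.3 kcal/mol.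

Now to the transition states, one member at a time. Charges are IAO charges and bond orders are Wiberg bond orders in the IAO basis, at B3LYP-D3(BJ)/def2-SVP. Taking the pentafluorophenyl ring opening, the transition state of the pentafluorophenyl member is late. Turning to the chlorinated ring, the transition state of the 4-chlorophenyl member is central.

At the two ends of the bond that breaks, the two members are about the same in the charge on C8 and the charge on C7, all at the transition state.

Then the ketene products. For the end of the step, the reaction energy in electronic energy between the reactant and the product, each at its lowest located minimum at ωB97M-V/def2-TZVP//B3LYP-D3(BJ)/def2-SVP in the gas phase for the pentafluorophenyl member, 1.3 kcal/mol, and that for the 4-chlorophenyl member, 1.5 kcal/mol, are about the same.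

Finally, the method used for the geometries has its own pair of barriers: the barrier in electronic energy above the reactant at its lowest located minimum at B3LYP-D3(BJ)/def2-SVP in the gas phase for the pentafluorophenyl member, 30.7 kcal/mol, is higher than that for the 4-chlorophenyl member, 28.4 kcal/mol.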